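The forecaster could see the two drawn structures, the list of bonds that change, and the level and medium of the calculation; it saw no energy, no distance and no bond order. The reactant `O=C1N[CH2:7][CH2:6][O:5]1` is a five-membered ring in which a carbonyl carbon carries a nitrogen on one side and the oxygen O5 on the other, and the two saturated carbons C7 and C6 close the ring between that nitrogen and O5. The product `[CH-]=[O+]C(=O)NC` is an open chain. With labels the step reads `O=C1N[CH2:7][CH2:6][O:5]1>>O=C(N[CH3:7])[O+:5]=[CH-:6]`. C7-C6 breaks, and with it the ring opens. C6-H6 breaks and C7-H6 forms, so that H6 moves from one carbon to its neighbour. C7 ends as a methyl group on nitrogen. C6 is left with one hydrogen and with O5 as its only other neighbour, and it is drawn with a formal negative charge next to a formally positive O5. The three reacting atoms C6, H6 and C7 form a three-membered ring at the transition state.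

The forecaster reasoned that the step should be read backwards, as the insertion of an oxygen-bearing divalent carbon into a bond between carbon and hydrogen of the methyl group on nitrogen. It thought that such an insertion would be strongly downhill and would cost little. The forward barrier was therefore expected to lie close to the whole reaction energy plus an increment. The forecaster argued that lone-pair donation from O5 would steady the divalent carbon, but that this help could not pay for trading two ordinary single bonds for one new bond and a divalent centre. It held, mistakenly, that donation from nitrogen into the carbonyl group would make O5 a poorer donor toward C6; that donation in fact eases the carbonyl's pull on O5 and leaves the oxygen's lone pair more available. From the same backward reading the forecaster concluded that the saddle point should sit near the product. It expected H6 to hang between the two carbons at roughly equal distances from both.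

What does the geometry of the saddle point look like? The calculation starts from a C6-H6 distance of 1.10 Å at the reactant end of the path and a C7-C6 distance of 1.54 Å. At the saddle point it gives 1.28 Å for C7-H6 and 1.33 Å for C6-H6 and 2.24 Å for C7-C6 at the transition state. The methyl group of the product shows a C7-H6 distance of 1.10 Å at the product end of the path. The motion across the saddle point has a single imaginary frequency of 810i cm-1. Within that mode, C7-H6 makes up 51% of the stretching of the three forming and breaking bonds in the imaginary mode, and C6-H6 makes up 43% of the stretching of the three forming and breaking bonds in the imaginary mode. For the ring bond, C7-C6 makes up 6% of the stretching of the three forming and breaking bonds in the imaginary mode.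

How far have the bonds changed at that point? A convention comes in here: charges are IAO charges and bond orders are Wiberg bond orders in the IAO basis, at B3LYP-D3(BJ)/def2-SVP. The calculation gives a bond order of 0.49 for C7-H6 at the transition state and a bond order of 0.45 for C6-H6. The opening ring bond shows a bond order of 0.43 for C7-C6, and the bond from C6 to the ring oxygen shows a bond order of 1.18 for C6-O5. As a measure over the whole event, on average the three forming and breaking bonds stand at 54% of their change in bond order. Along the path the bonds change in one stage. On the charges, the calculation finds C6 with a charge of -0.04 e at the reactant end of the path and C6 with a charge of -0.14 e at the transition state.

The height of the saddle point remains. For the energies, unless something else is named, an energy here is an electronic energy at ωB97M-V/def2-TZVP on geometries from B3LYP-D3(BJ)/def2-SVP in the gas phase, and a barrier is counted from the minimum at the reactant end of the path. The calculation gives a barrier of 94.4 kcal/mol in electronic energy above the minimum at the reactant end of the path at ωB97M-V/def2-TZVP//B3LYP-D3(BJ)/def2-SVP in the gas phase. The open-chain product lies at a reaction energy of 73.6 kcal/mol in electronic energy between the minima at the two ends of the path at ωB97M-V/def2-TZVP//B3LYP-D3(BJ)/def2-SVP in the gas phase.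

The guesses can now be taken one by one. On the height: the blind forecast of 88.0 kcal/mol for the barrier in electronic energy above the minimum at the reactant end of the path at ωB97M-V/def2-TZVP//B3LYP-D3(BJ)/def2-SVP in the gas phase came out 6.4 kcal/mol too low. On the new bond to hydrogen: the blind forecast of 1.30 Å for C7-H6 at the transition state came out 0.02 Å too long, which counts as a hit. On the old bond to hydrogen: the forecast of 1.32 Å for C6-H6 came out 0.01 Å too short, which counts as a hit. On the place of the saddle point along the path: the blind forecast that the transition state would be late does not hold: the saddle point is central.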